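Question: how high is the barrier of this step at each of several levels of theory, when all of them share one set of optimised structures?

The reaction as drawn is `C/[CH:8]=[CH:7]/[CH:9]=[CH2:1].FC(F)(F)c1cccc([CH:3]=[O:2])c1>>C[C@H:8]1[CH:7]=[CH:9][CH2:1][O:2][C@@H:3]1c1cccc(C(F)(F)F)c1`. A methyl group sits on C8, one end of the diene, while the other end, C1, is a bare methylene. C3, the aldehyde carbon, carries a benzene ring with a trifluoromethyl group in the meta position, and O2 carries nothing else. The step drawn here, read from left to right, is a hetero-Diels-Alder reaction of a diene with a heterodienophile.

Two bonds form, C8-C3 and C1-O2, and these close a six-membered ring in the product. C3-O2 drops to a single bond. C8-C7 and C9-C1 drop to single bonds, and C7-C9 rises to a double bond. At the saddle point the reacting atoms form a ring of six atoms, with the exo shape. That saddle point and the minima on both sides were optimised at B3LYP-D3(BJ)/def2-SVP, and every other level is a single point on those geometries.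

Two questions are open. How high is the barrier at each level, and how far does each figure stand from the one at the level of the geometry? What follows is electronic energy at B3LYP-D3(BJ)/def2-SVP in the gas phase, with each barrier counted from the separated molecules, wherever nothing else is named. The step has a barrier of 21.1 kcal/mol above the separated molecules, in electronic energy at B3LYP-D3(BJ)/def2-SVP in the gas phase. The first single point, on the same basis set, carries a barrier of 31.3 kcal/mol above the separated molecules, in electronic energy at B3LYP/def2-SVP//B3LYP-D3(BJ)/def2-SVP in the gas phase. With the functional kept and the basis set changed, the step has a barrier of 25.0 kcal/mol above the separated molecules, in electronic energy at B3LYP-D3(BJ)/def2-TZVP//B3LYP-D3(BJ)/def2-SVP in the gas phase. Back on the first basis set, a second functional gives a barrier of 19.1 kcal/mol above the separated molecules, in electronic energy at PBE0-D3(BJ)/def2-SVP//B3LYP-D3(BJ)/def2-SVP in the gas phase. The last level differs in both functional and basis set, and it gives a barrier of 28.4 kcal/mol above the separated molecules, in electronic energy at ωB97X-D/def2-TZVP//B3LYP-D3(BJ)/def2-SVP in the gas phase.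

Now the two ends of the step, in the same order of levels. The reaction has a reaction energy of -21.3 kcal/mol between the separate, relaxed molecules of the two sides, in electronic energy at B3LYP-D3(BJ)/def2-SVP in the gas phase. The first single point carries a reaction energy of -12.9 kcal/mol between the separate, relaxed molecules of the two sides, in electronic energy at B3LYP/def2-SVP//B3LYP-D3(BJ)/def2-SVP in the gas phase. Next comes a reaction energy of -15.0 kcal/mol between the separate, relaxed molecules of the two sides, in electronic energy at B3LYP-D3(BJ)/def2-TZVP//B3LYP-D3(BJ)/def2-SVP in the gas phase. The second functional gives a reaction energy of -29.8 kcal/mol between the separate, relaxed molecules of the two sides, in electronic energy at PBE0-D3(BJ)/def2-SVP//B3LYP-D3(BJ)/def2-SVP in the gas phase. The last level gives a reaction energy of -22.0 kcal/mol between the separate, relaxed molecules of the two sides, in electronic energy at ωB97X-D/def2-TZVP//B3LYP-D3(BJ)/def2-SVP in the gas phase.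

What separates each barrier from the one at the level of the geometry? For the single point on the same basis set, from B3LYP-D3(BJ)/def2-SVP to B3LYP/def2-SVP//B3LYP-D3(BJ)/def2-SVP the barrier, counted from the separated molecules, rises by 10.2 kcal/mol; both barriers are in electronic energy in the gas phase. With the basis set changed, from B3LYP-D3(BJ)/def2-SVP to B3LYP-D3(BJ)/def2-TZVP//B3LYP-D3(BJ)/def2-SVP the barrier, counted from the separated molecules, rises by 3.9 kcal/mol; both barriers are in electronic energy in the gas phase. For the second functional, from B3LYP-D3(BJ)/def2-SVP to PBE0-D3(BJ)/def2-SVP//B3LYP-D3(BJ)/def2-SVP the barrier, counted from the separated molecules, falls by 2.0 kcal/mol; both barriers are in electronic energy in the gas phase. And for the last level, from B3LYP-D3(BJ)/def2-SVP to ωB97X-D/def2-TZVP//B3LYP-D3(BJ)/def2-SVP the barrier, counted from the separated molecules, rises by 7.3 kcal/mol; both barriers are in electronic energy in the gas phase.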